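A: The forecaster could see the drawn structures, the bonds that change, the level and the medium, but no number of the calculation. The step as drawn is `CCOC(=O)[C@@:2]1(C(F)(F)F)[CH2:9][C:6](=O)[O:4]1>>CCOC(=O)[C:2](C(F)(F)F)=[CH2:9].O=[C:6]=[O:4]`.

B: What can be read off that drawing?

A: The molecule on the left holds a four-membered ring. Going round it, one meets C2, C9, C6 and O4. C2 carries the ester group and the trifluoromethyl group, C9 is a methylene, and C6 carries a carbonyl oxygen.

B: And on the right?

A: C9-C6 breaks and C2-O4 breaks. C9-C2 rises to a double bond in the alkene, and O4-C6 rises to a double bond in carbon dioxide.

The step drawn here, read from left to right, is a loss of carbon dioxide from a beta-lactone ([2+2] cycloreversion to an alkene).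

B: What did the forecaster make of the cost?

A: The forecaster reasoned that the barrier would be paid almost entirely by stretching two strong bonds. It expected the alkene and carbon dioxide to gain their stabilization only once that stretching had been paid for.

B: Did the groups on C2 enter its reasoning?

A: They did. The forecaster reasoned that the oxygen would carry the electrons and that C2 would take on some cationic character. It argued that the ester and trifluoromethyl groups would pull electron density from C2 and would resist that positive character. The barrier should then sit slightly above that of a plain lactone.

B: And the geometry of the saddle point?

A: The forecaster expected C2-O4 to be stretched further than C9-C6. It judged that both bonds would be well beyond their equilibrium lengths but still short of broken. The alkene and carbon dioxide fragments should be only partly formed, and the forecaster concluded that the transition state would be central.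

B: Now the calculation. How high is the barrier?

A: The level is ωB97M-V/def2-TZVP//B3LYP-D3(BJ)/def2-SVP in the gas phase and the energies are given in electronic energy, unless something else is named; a barrier is counted from the minimum at the reactant end of the path.

Keeping the structures of the saddle point and of the minima on both sides as B3LYP-D3(BJ)/def2-SVP gave them, the barrier in electronic energy above the minimum at the reactant end of the path in the gas phase is 41.2 kcal/mol at B3LYP-D3(BJ)/def2-SVP, 39.4 kcal/mol at B3LYP-D3(BJ)/def2-TZVP, 44.9 kcal/mol at PBE0-D3(BJ)/def2-TZVP, 47.0 kcal/mol at ωB97X-D/6-311+G(d,p) and 47.9 kcal/mol at ωB97M-V/def2-TZVP.

The blind forecast of 42.0 kcal/mol for the barrier in electronic energy above the minimum at the reactant end of the path at ωB97M-V/def2-TZVP//B3LYP-D3(BJ)/def2-SVP in the gas phase was 5.9 kcal/mol too low.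

B: What about the step as a whole?

A: Between its two ends the calculation has a reaction energy in electronic energy between the minima at the two ends of the path at ωB97M-V/def2-TZVP//B3LYP-D3(BJ)/def2-SVP in the gas phase that comes to -17.4 kcal/mol.

B: Does a continuum around the molecule move the barrier?

A: Going from the gas phase to the SMD (solvation model based on density) continuum model of acetonitrile at B3LYP-D3(BJ)/def2-SVP, in electronic energy, moves the barrier, counted from the reactant at its lowest located minimum, by 0.1 kcal/mol, which counts as about the same.

Going from the gas phase to the SMD (solvation model based on density) continuum model of toluene at B3LYP-D3(BJ)/def2-SVP, in electronic energy, moves the barrier, counted from the reactant at its lowest located minimum, by 0.0 kcal/mol, which counts as about the same.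

B: Then the ring bonds, one at a time. What of the carbon-carbon bond?

A: The optimised structures have a C9-C6 distance of 1.52 Å at the reactant end of the path and a C9-C6 distance of 1.82 Å at the transition state.

The forecast of 2.05 Å for C9-C6 was 0.23 Å too long.

B: And the carbon-oxygen bond?

A: Here the optimised structures have a C2-O4 distance of 1.46 Å at the reactant end of the path and a C2-O4 distance of 2.08 Å at the transition state.

The forecast of 2.15 Å for C2-O4 was 0.07 Å too long, which counts as a hit.

B: Distances are one measure. How far have the bonds come in terms of bonding?

A: The bond orders are of Wiberg's kind, in the IAO basis and the charges are IAO charges, at B3LYP-D3(BJ)/def2-SVP.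

The two ring bonds that break appear as C9-C6 with a bond order of 0.51 at the transition state and C2-O4 with a bond order of 0.23. Beside them stand C9-C2 with a bond order of 1.29 and O4-C6 with a bond order of 1.45.

B: Can that be put as progress along each bond?

A: Yes: C9-C6 has made 46% of its change in bond order. For the other one, C2-O4 has made 75% of its change in bond order.

At the transition state, C2-O4 is further along than C9-C6.

B: And the two taken as a pair?

A: The two breaking bonds have made 60% of their change in bond order on average at the transition state, and the calculation adds a synchronicity of 0.76 at the transition state.

B: Is anything found between the two ends of the path?

A: The path has a single stage.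

B: Then what is the look of the saddle point?

A: The blind forecast that the transition state would be central does not hold: the transition state is late.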